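In `C=[C:8]=[C:5](C)/[C:6](C)=[N:3]/N` the central allene carbon C8 carries a terminal methylene group on one side and is joined to C5 on the other. C5 and C6 each bear a methyl group, and the imine nitrogen N3 carries an amino group. N3 and C8 stand at the two ends of the chain C8, C5, C6, N3, so a bond between them closes a ring. In the product `C=[C:8]1[N:3](N)[C:6](C)=[C:5]1C` that ring has four members, with the methylene group still attached to C8 from outside. As drawn, N3-C8 forms, C5-C8 drops to a single bond, C6-C5 rises to a double bond, and C6-N3 drops to a single bond. At the transition state the reacting atoms form a ring of four atoms.

How high is the barrier to this closure, and what does it come to in time? On conventions, barriers are counted from the minimum at the reactant end of the path; unless something else is named they are given in free energy (low modes after Grimme, 1 M), in the gas phase, at ωB97M-V/def2-TZVP//B3LYP-D3(BJ)/def2-SVP. For the ring closure the calculation finds a barrier of 30.4 kcal/mol in free energy (low modes after Grimme, 1 M) above the minimum at the reactant end of the path at ωB97M-V/def2-TZVP//B3LYP-D3(BJ)/def2-SVP in the gas phase.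

Two derived quantities translate this figure. The rate constant is what transition state theory gives for such a barrier at one stated temperature, for the gas phase. The half-life is the time after which half of the starting molecules are left at that rate constant.

The Eyring treatment leads to an Eyring rate constant of 3.2 x 10^-10 s-1 at 298.15 K (25 °C), from the free energy (low modes after Grimme, 1 M) barrier carried to that temperature, which yields a half-life of 68.1 y at 298.15 K (25 °C), from the free energy (low modes after Grimme, 1 M) barrier carried to that temperature. Such a time exceeds a working life. The second temperature considered brings an Eyring rate constant of 8.0 x 10^-5 s-1 at 393 K (120 °C), from the free energy (low modes after Grimme, 1 M) barrier carried to that temperature and a half-life of 2.4 h at 393 K (120 °C), from the free energy (low modes after Grimme, 1 M) barrier carried to that temperature. That is a time counted in hours, within a working day.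

These figures carry a caution. None of these times is sharper than the barrier behind it, and a barrier at this level may be off by 3 to 5 kcal/mol, which at room temperature is a factor of about 160 to 4,600 in rate.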